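A: Take the step `CO[C:7]([O:8][C@H:5](c1cccc(F)c1)[CH:6]=[CH2:2])=[CH2:3]>>CO[C:7](=[O:8])[CH2:3][CH2:2]/[CH:6]=[CH:5]/c1cccc(F)c1`. C3-C2 has to form and O8-C5 has to break.

B: What else changes in the drawing?

A: C7 carries the methoxy group, O8 and the methylene end C3. C7-O8 rises to a double bond and C3-C7 drops to a single bond, which leaves an ester group in the product. C5 carries O8, the fluorophenyl ring and C6, and C2 is the end carbon of the double bond at C6. C5-C6 rises to a double bond and C6-C2 drops to a single bond.

B: And the class of the step?

A: As drawn, from left to right, this step is a Claisen-type [3,3]-sigmatropic rearrangement of an allyl vinyl or allyl aryl ether, sulfide or amine.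

B: Where does the geometry come from, and what shape does the saddle point have?

A: The saddle point and the minima on both sides were optimised at B3LYP-D3(BJ)/def2-SVP. At the saddle point the reacting atoms C3, C2, C6, C5, O8 and C7 form a ring of six atoms, and they lie roughly as in the boat form of cyclohexane, not as in its chair form.

B: Two questions, then. How high is the barrier at that level, and what do the other levels give for the same saddle point?

A: For the energies, unless something else is named, barriers are counted from the reactant at its lowest located minimum and given in electronic energy, in the gas phase, at B3LYP-D3(BJ)/def2-SVP. The calculation gives a barrier of 18.8 kcal/mol above the reactant at its lowest located minimum, in electronic energy at B3LYP-D3(BJ)/def2-SVP in the gas phase. The step as a whole carries a -39.1 kcal/mol reaction energy between the reactant and the product, each at its lowest located minimum, in electronic energy at B3LYP-D3(BJ)/def2-SVP in the gas phase.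

B: And the other levels are single points on those geometries?

A: Yes, each of them. Take B3LYP-D3(BJ)/def2-TZVP next. That single point returns a barrier of 16.9 kcal/mol above the reactant at its lowest located minimum, in electronic energy at B3LYP-D3(BJ)/def2-TZVP//B3LYP-D3(BJ)/def2-SVP in the gas phase.

B: Set against the geometry's own level?

A: With B3LYP-D3(BJ)/def2-SVP as the reference, B3LYP-D3(BJ)/def2-TZVP//B3LYP-D3(BJ)/def2-SVP gives a barrier, counted from the reactant at its lowest located minimum, that is 1.9 kcal/mol lower, in electronic energy in the gas phase. The same single points carry a -39.3 kcal/mol reaction energy between the reactant and the product, each at its lowest located minimum, in electronic energy at B3LYP-D3(BJ)/def2-TZVP//B3LYP-D3(BJ)/def2-SVP in the gas phase.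

B: Now ωB97X-D/def2-SVP, which keeps the basis set of the geometry's own level?

A: This single point returns a barrier of 25.9 kcal/mol above the reactant at its lowest located minimum, in electronic energy at ωB97X-D/def2-SVP//B3LYP-D3(BJ)/def2-SVP in the gas phase. As a shift, with B3LYP-D3(BJ)/def2-SVP as the reference, ωB97X-D/def2-SVP//B3LYP-D3(BJ)/def2-SVP gives a barrier, counted from the reactant at its lowest located minimum, that is 7.1 kcal/mol higher, in electronic energy in the gas phase. For the whole step the calculation has a -40.3 kcal/mol reaction energy between the reactant and the product, each at its lowest located minimum, in electronic energy at ωB97X-D/def2-SVP//B3LYP-D3(BJ)/def2-SVP in the gas phase.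

B: And ωB97X-D/6-311+G(d,p), the remaining one?

A: Here the saddle point stands at a barrier of 23.5 kcal/mol above the reactant at its lowest located minimum, in electronic energy at ωB97X-D/6-311+G(d,p)//B3LYP-D3(BJ)/def2-SVP in the gas phase. Product and reactant are separated by a -40.9 kcal/mol reaction energy between the reactant and the product, each at its lowest located minimum, in electronic energy at ωB97X-D/6-311+G(d,p)//B3LYP-D3(BJ)/def2-SVP in the gas phase.

B: And its shift?

A: With B3LYP-D3(BJ)/def2-SVP as the reference, ωB97X-D/6-311+G(d,p)//B3LYP-D3(BJ)/def2-SVP gives a barrier, counted from the reactant at its lowest located minimum, that is 4.7 kcal/mol higher, in electronic energy in the gas phase.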